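`Br[C:8]#[N+:6][O-:7].[CH2:1]=[O:5]`

The ring to track is the one the five reacting atoms make at the saddle point, C8, N6, O7, C1 and O5, in `Br[C:8]#[N+:6][O-:7].[CH2:1]=[O:5]>>Br[C:8]1=[N:6][O:7][CH2:1][O:5]1`. As drawn, from left to right, this step is a 1,3-dipolar cycloaddition of a nitrile oxide to a carbonyl group. Left side, two molecules. The nitrile oxide is `[O-:7][N+:6]#[C:8]Br`: a three-atom chain in which C8 is triply bonded to N6 and N6 is singly bonded to O7, with the formal positive charge on N6 and the formal negative charge on O7. Bromine is its one substituent, and it stands on C8, the other end of the chain from O7. The carbonyl compound is `[CH2:1]=[O:5]`, formaldehyde: C1 is a methylene end carrying two hydrogens and doubly bonded to O5, and O5 bears nothing else. Two bonds form: C8-O5, joining the carbon end of the chain to the carbonyl oxygen, and O7-C1, joining the oxygen end of the chain to the methylene carbon. C8-N6 drops to a double bond. O5-C1 drops to a single bond. N6-O7 is drawn as a single bond on both sides of the arrow. No bond breaks as drawn, and no atom leaves. The product `Br[C:8]1=[N:6][O:7][CH2:1][O:5]1` is a neutral five-membered ring of two oxygens, one nitrogen and two carbons: C8 now bears the bromine, a double bond to N6 and a single bond to O5, and C1 is a methylene between two ring oxygens. Counted from the separated molecules; in this class two molecules meet at the saddle point; all at B3LYP-D3(BJ)/def2-SVP in the gas phase, the geometries and harmonic frequencies too. Added here is the change in zero-point energy, the energy that a molecule's vibrations keep even at absolute zero. A correction of +1.7 kcal/mol leads from 8.0 kcal/mol in electronic energy to 9.7 kcal/mol with zero-point energy. 47 reactions of the class are counted: their median correction is +1.0 kcal/mol, and four of five run from +0.7 kcal/mol to +1.7 kcal/mol. What to try on a further reaction of the class: add 1.0 kcal/mol, allow a margin of 0.7 kcal/mol; at least four cases in five stayed inside that. Here: 8.0 kcal/mol plus 1.0 kcal/mol makes 9.0 kcal/mol, against 9.7 kcal/mol computed: 0.7 kcal/mol apart, inside the margin.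

How often such an estimate holds was counted on some computed cases of the class; for further cases it may hold less often.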